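`Cc1ccc([N:3]=[N+:9]=[N-:5])cc1.C/[CH:4]=[CH:2]/C=O`

I start with the ring. Five atoms take part: N3, N9 and N5 from the azide, C4 and C2 from the alkene. The azide is `Cc1ccc([N:3]=[N+:9]=[N-:5])cc1`. N3 carries the tolyl ring, N9 sits in the middle with the formal positive charge, N5 is the terminal nitrogen with the formal negative charge. The alkene partner is `C/[CH:4]=[CH:2]/C=O`. C4 bears the methyl group, C2 bears the aldehyde group.

Now the product, `Cc1ccc([N:3]2[N:9]=[N:5][C@@H:2](C=O)[C@@H:4]2C)cc1`. I trace the new ring atom by atom: N3, N9, N5, C2, C4, and back to N3. Two bonds form. N3-C4 forms, joining the aryl-bearing nitrogen to the methyl-bearing carbon. N5-C2 forms, joining the terminal nitrogen to the carbon next to the aldehyde. Inside the alkene, C4-C2 drops to a single bond. In the azide, N3-N9 drops to a single bond as well. The formal charges on N9 and N5 are gone in the drawn product. In the transition state, the aldehyde's carbonyl group is s-cis to the reacting C4-C2 double bond.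

That fixes what changes. It leaves things open. Where on the path does the transition state lie? How high is it? How do the two new bonds stand at given points of the path? Does the change run in one go or in separate stages?

I need a yardstick for bonds. I note that the bond orders are of Wiberg's kind, in the IAO basis. I need a convention for energies too: unless something else is named, an energy here is an electronic energy at B3LYP-D3(BJ)/def2-SVP in the gas phase, and a barrier is counted from the complex of the two partners.

I take the overall shape of the path. In the calculation along the path the bonds change in one stage. That question is closed, and I move on.

Next, the place of the saddle point. The computed path says that the transition state lies at 44% of the stretch of the path in which the bonds change. As a verdict on its character, judged by how far the bond changes have come, the transition state is early.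

Now the height. The top of the path stands as an 18.8 kcal/mol barrier in electronic energy above the complex of the two partners at B3LYP-D3(BJ)/def2-SVP in the gas phase. On the same geometry, the second treatment returns a 21.4 kcal/mol barrier in electronic energy above the complex of the two partners at ωB97M-V/def2-TZVP//B3LYP-D3(BJ)/def2-SVP in the gas phase.

I walk on past the top and look at the two nitrogen-carbon contacts. What are their lengths and bond orders at the middle of the stretch? There, at 50% of the stretch of the path in which the bonds change the electronic energy at B3LYP-D3(BJ)/def2-SVP in the gas phase is 18.3 kcal/mol above the complex of the two partners, with N3-C4 at 1.93 Å (bond order 0.50), N5-C2 at 2.18 Å (0.38).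

Each new bond has its own marker on the path. For the bond at the methyl-bearing carbon, N3-C4 reaches half of its change at 48% of the stretch of the path in which the bonds change. For the bond at the carbon next to the aldehyde, N5-C2 reaches half of its change at 59% of that stretch.

One thing is left to look at: the end of the stretch. The ring is closed as drawn. What do the two new bonds look like there, and where does the energy stand relative to the starting complex? In the optimised structures, at 100% of the stretch of the path in which the bonds change the electronic energy at B3LYP-D3(BJ)/def2-SVP in the gas phase is 7.6 kcal/mol below the complex of the two partners, with N3-C4 at 1.51 Å (bond order 0.92), N5-C2 at 1.59 Å (0.90).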